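`C[C:1](C)=[S+:5][O-:9].Clc1ccc([C:6]#[CH:7])cc1`

I look at the drawing and take stock of what sits where. Two methyl groups sit on C1, and C1 is double-bonded to S5. S5 carries a formal positive charge, and O9 on it carries a formal negative charge. In the other molecule, C6 and C7 are the two alkyne carbons. C6 bears a phenyl ring with a chlorine opposite the alkyne, and C7 bears a single hydrogen. I write the step out: `C[C:1](C)=[S+:5][O-:9].Clc1ccc([C:6]#[CH:7])cc1>>C[C:1]1(C)[S:5][O:9][C:6](c2ccc(Cl)cc2)=[CH:7]1`.

The labels tell me what changes. C1-C7 forms. O9-C6 forms. Two bonds form, then, and they join the ends of one molecule to the ends of the other. C1-S5 drops to a single bond, and C6-C7 drops from a triple to a double bond. The product holds a ring of five atoms: C1, S5, O9, C6 and C7. As drawn, from left to right, this step is a 1,3-dipolar cycloaddition of a sulfine (a thiocarbonyl oxide) to an alkyne.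

That settles the structures, so I turn to the geometry. The saddle point and the minima on both sides were optimised at B3LYP-D3(BJ)/def2-SVP in gas phase. Every other level is a single point on those structures. What is open? How high is the barrier at the geometry's own level? How far apart do the two sides lie? What does each other level give for these two quantities, and how far does its barrier sit from the value at the geometry's own level?

I fix one convention before any energy: unless something else is named, barriers are counted from the separated molecules and given in electronic energy, in the gas phase, at B3LYP-D3(BJ)/def2-SVP.

I start at the geometry's own level. For this step the calculation finds a barrier that comes to 12.7 kcal/mol in electronic energy above the separated molecules at B3LYP-D3(BJ)/def2-SVP in the gas phase. The step as a whole carries a -59.9 kcal/mol reaction energy in electronic energy between the separate, relaxed molecules of the two sides at B3LYP-D3(BJ)/def2-SVP in the gas phase.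

Now I take the basis sets, one after another, and keep the functional. The step shows a barrier that comes to 11.9 kcal/mol in electronic energy above the separated molecules at B3LYP-D3(BJ)/6-31G(d)//B3LYP-D3(BJ)/def2-SVP in the gas phase. Beside it stands a -58.7 kcal/mol reaction energy in electronic energy between the separate, relaxed molecules of the two sides at B3LYP-D3(BJ)/6-31G(d)//B3LYP-D3(BJ)/def2-SVP in the gas phase. Going from B3LYP-D3(BJ)/def2-SVP to B3LYP-D3(BJ)/6-31G(d)//B3LYP-D3(BJ)/def2-SVP, in electronic energy in the gas phase, moves the barrier, counted from the separated molecules, by 0.8 kcal/mol: the two values count as about the same.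

I take the remaining basis set with this functional. Here the step shows a barrier that comes to 20.1 kcal/mol in electronic energy above the separated molecules at B3LYP-D3(BJ)/def2-TZVP//B3LYP-D3(BJ)/def2-SVP in the gas phase. Beside it stands a -41.5 kcal/mol reaction energy in electronic energy between the separate, relaxed molecules of the two sides at B3LYP-D3(BJ)/def2-TZVP//B3LYP-D3(BJ)/def2-SVP in the gas phase. Going from B3LYP-D3(BJ)/def2-SVP to B3LYP-D3(BJ)/def2-TZVP//B3LYP-D3(BJ)/def2-SVP, in electronic energy in the gas phase, raises the barrier, counted from the separated molecules, by 7.4 kcal/mol.

That finishes this functional, and I move on. Two levels remain, each with a functional of its own. I take PBE0-D3(BJ)/def2-TZVP now. The step has a barrier that comes to 19.0 kcal/mol in electronic energy above the separated molecules at PBE0-D3(BJ)/def2-TZVP//B3LYP-D3(BJ)/def2-SVP in the gas phase. With it comes a -49.9 kcal/mol reaction energy in electronic energy between the separate, relaxed molecules of the two sides at PBE0-D3(BJ)/def2-TZVP//B3LYP-D3(BJ)/def2-SVP in the gas phase. Going from B3LYP-D3(BJ)/def2-SVP to PBE0-D3(BJ)/def2-TZVP//B3LYP-D3(BJ)/def2-SVP, in electronic energy in the gas phase, raises the barrier, counted from the separated molecules, by 6.3 kcal/mol.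

One level is left, and I finish with it. The step has a barrier that comes to 18.3 kcal/mol in electronic energy above the separated molecules at M06-2X/6-311+G(d,p)//B3LYP-D3(BJ)/def2-SVP in the gas phase. With it comes a -58.0 kcal/mol reaction energy in electronic energy between the separate, relaxed molecules of the two sides at M06-2X/6-311+G(d,p)//B3LYP-D3(BJ)/def2-SVP in the gas phase. Going from B3LYP-D3(BJ)/def2-SVP to M06-2X/6-311+G(d,p)//B3LYP-D3(BJ)/def2-SVP, in electronic energy in the gas phase, raises the barrier, counted from the separated molecules, by 5.6 kcal/mol. Outside that comparison, ωB97M-V/def2-TZVP, which benchmarks usually find more accurate, gives this step a barrier of 23.5 kcal/mol and a reaction energy of -48.7 kcal/mol on the same geometries.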